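`c1ccc(/[C:3]([CH3:8])=[CH:9]/[CH:4]=[O:1])nc1`

H8-O1 has to be made and H8-C8 has to be broken in `c1ccc(/[C:3]([CH3:8])=[CH:9]/[CH:4]=[O:1])nc1>>c1ccc([C:3](=[CH2:8])/[CH:9]=[CH:4]\[OH:1])nc1`.

As drawn, from left to right, this step is a [1,5] sigmatropic shift of hydrogen from a methyl group, cis to the carbonyl group, to the oxygen of an enone or enal, giving a dienol.

The reactant is an enal. O1 is the carbonyl oxygen on C4, C4 bears one hydrogen and is joined to C9, and C9, also with one hydrogen, is double-bonded to C3. C3 bears two other groups: the methyl carbon C8 and a pyridine ring, attached through the ring carbon next to the ring nitrogen. C8 carries three hydrogens, and one of them is H8. The atoms C8, C3, C9, C4 and O1 form an open chain as drawn, and H8 starts on one end of that chain and ends on the other. Along the chain, C8-C3 rises to a double bond, C3-C9 drops to a single bond, C9-C4 rises to a double bond and C4-O1 drops to a single bond. The product is a dienol, with a methylene end at C8 and a hydroxyl group, O1 bearing the former H8, on C4.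

The class here is one where one molecule passes through the saddle point; the barriers stand above the reactant at its lowest located minimum, and B3LYP-D3(BJ)/def2-SVP, gas phase, supplied energies, geometries and harmonic frequencies. No vibration is ever at rest; what all of them keep at absolute zero is the zero-point energy, and its change enters the barrier. On this step a correction of -2.7 kcal/mol links the electronic barrier, 28.7 kcal/mol, to the barrier with zero-point energy, 26.0 kcal/mol. 225 steps of the class are counted: their median correction is -2.6 kcal/mol, and four of five run from -2.8 kcal/mol to -2.5 kcal/mol; this step's correction lies inside that range. On a further step of the class take 2.6 kcal/mol off the electronic barrier and keep a margin of 0.2 kcal/mol: that held in at least four of five counted steps. For this step the median correction gives 26.1 kcal/mol, the computed barrier 26.0 kcal/mol: a gap of 0.1 kcal/mol, inside the margin.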